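`CC(C)[C@@H:1]1[C:5](=O)[CH:7]=[C:6]1Cl`

The single bond C5-C1 breaks, C5-C7 rises to a double bond, C6-C1 rises to a double bond, and C7-C6 drops to a single bond, all in the same step. No bond forms between atoms that were unconnected in the reactant. That reactant, `CC(C)[C@@H]1C(=O)C=C1Cl`, is a ketone built on a four-membered carbocycle, and the ring also holds one carbon-carbon double bond. Its labelled form, `CC(C)[C@@H:1]1[C:5](=O)[CH:7]=[C:6]1Cl`, places the ring atoms in the order C1, C5, C7, C6. C5 is the carbonyl carbon, with its oxygen outside the ring. C7 carries one hydrogen and no other group. C6 carries the chlorine atom. C1 is the stereogenic centre of the reactant and carries one hydrogen and the isopropyl group. All four ring atoms are reacting atoms, so each of these groups stands directly on one of them: the isopropyl group on C1, the chlorine atom on C6 and the oxygen on C5.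

The product, `CC(C)/C=C(/Cl)C=C=O`, labelled `CC(C)/[CH:1]=[C:6](/Cl)[CH:7]=[C:5]=O`, is an open chain with no ring left. The four former ring atoms now run in the order C1, C6, C7, C5. C5 closes the chain as the central carbon of a ketene, bonded to its oxygen and to C7. C7 still carries its one hydrogen and stands between C5 and the chlorine-bearing C6. At the other end of the chain, C1 keeps its hydrogen and the isopropyl group, and it is now an alkene carbon. The stereogenic centre at C1 is gone, and the double bond between C1 and C6, with the isopropyl group at one end and the chlorine atom at the other, is the new stereogenic element.

This reaction's class has a card, which rests on 42 reactions of our own computing; each is, as drawn, an electrocyclic ring opening of a cyclobutenone to a vinylketene, and has a path that joins its two ends; all of them are computed here along the path that forms the new stereogenic double bond in the (E) form, and have an alkyl group as their varied group. Energies are electronic energies at ωB97M-V/def2-TZVP//B3LYP-D3(BJ)/def2-SVP in the gas phase; a barrier counts from the minimum at the reactant end of the path. The card's barriers have a median of 29.1 kcal/mol; eight of ten lie between 25.0 kcal/mol and 33.3 kcal/mol. With each member left out in turn, the median of the others misses its barrier by 2.5 kcal/mol on the mean and comes within two kcal/mol for 48% of them. This reaction's own estimate, made without it, is 29.1 kcal/mol. Calculated, the barrier is 29.8 kcal/mol. That lies inside the span of the card's middle eight tenths. The estimate came out 0.7 kcal/mol too low, a miss smaller than the card's mean error of 2.5 kcal/mol. At the saddle point, C5-C1: between 2.09 Å and 2.19 Å in eight of ten of the card's reactions, 2.11 Å by the card's estimate, 2.14 Å in the calculation. The saddle point is central, judged by how far the bond changes have come.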